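What sits on the reacting atoms, before anything is computed? The azide `COC(=O)[N:2]=[N+:4]=[N-:9]` carries the ester group on N2, N9 at the far end bears no group, and N4 stands between them. The partner `COC(=O)O[CH:7]=[C:6](C)C` has a double bond between C6 and C7. C7 bears one hydrogen and the carbonate oxygen, while C6 bears two methyl groups.

Which atoms can meet? Two ends on each side give two ways of joining them, and each closes a ring of five atoms. The path with the methyl-bearing carbon at the terminal nitrogen is drawn `COC(=O)[N:2]=[N+:4]=[N-:9].COC(=O)O[CH:7]=[C:6](C)C>>COC(=O)O[C@@H:7]1[N:2](C(=O)OC)[N:4]=[N:9][C:6]1(C)C`. There N2-C7 forms and N9-C6 forms. The path with the methyl-bearing carbon at the substituted nitrogen is drawn `COC(=O)[N:2]=[N+:4]=[N-:9].COC(=O)O[CH:7]=[C:6](C)C>>COC(=O)O[C@@H:7]1[N:9]=[N:4][N:2](C(=O)OC)[C:6]1(C)C`. There N2-C6 forms and N9-C7 forms. On both paths C6-C7 drops to a single bond and N2-N4 drops to a single bond.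

Does anything in the drawings separate the two? The drawings give connectivity alone, and any claim on energy at this stage is a forecast. The forecaster reasoned that the ester group would make the azide an electron-poor partner. It reasoned that the alkene would be the electron-rich partner. The forecaster judged that the oxygen on C7 would push density onto C6, which would make C6 the nucleophilic end. It reasoned that N9 would be the most electrophilic site of the azide. It thought that N2 would suit the oxygen-bearing carbon C7, which would bear positive character. The forecaster argued that joining C6 and its two methyl groups to N2 and its ester group would raise the barrier. The forecaster expected that the path joining N9 to C6 and N2 to C7 would have the lower barrier.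

Unless something else is named, an energy here is an electronic energy at ωB97M-V/def2-TZVP on geometries from B3LYP-D3(BJ)/def2-SVP in the gas phase and a barrier is counted from the separated molecules. On the two barriers, the blind forecast that the methyl-bearing carbon at terminal nitrogen path would have the lower barrier does not hold: the barrier in electronic energy above the separated molecules at ωB97M-V/def2-TZVP//B3LYP-D3(BJ)/def2-SVP in the gas phase on the methyl-bearing carbon at substituted nitrogen path, 22.1 kcal/mol, and that on the methyl-bearing carbon at terminal nitrogen path, 21.4 kcal/mol, are about the same.

How wide is the gap, exactly? In the calculation, the barrier in electronic energy above the separated molecules at ωB97M-V/def2-TZVP//B3LYP-D3(BJ)/def2-SVP in the gas phase of the methyl-bearing carbon at terminal nitrogen path and that of the methyl-bearing carbon at substituted nitrogen path lie 0.7 kcal/mol apart, which counts as about the same. Can a path be named from that? The methyl-bearing carbon at terminal nitrogen path and the methyl-bearing carbon at substituted nitrogen path lie too close to name a winner.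

What can be learned from the transition states themselves? That question needs bond orders and charges, and the charges are IAO charges and the bond orders are of Wiberg's kind, in the IAO basis, at B3LYP-D3(BJ)/def2-SVP. On where the saddle points lie along the path, the transition state is early in both paths. Do the forming bonds or the azide ends tell the two apart? The two paths are about the same in the mean share of their change in bond order that the two forming bonds have made, the charge on N2, the charge on N9 and the synchronicity, all at the transition state.

Which atoms remain to be looked at? The two alkene carbons do. Each pair here names the carbon bonding to N2, then the carbon bonding to N9. On one path the optimised saddle point has C7 with a charge of 0.09 e at the transition state of the methyl-bearing carbon at terminal nitrogen path and C6 with a charge of 0.01 e. On the other it has C6 with a charge of 0.09 e at the transition state of the methyl-bearing carbon at substituted nitrogen path and C7 with a charge of 0.02 e.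

What about the products? In one ring N2 and its ester group sit on C7, and in the other on C6. For these two rings, the reaction energy in electronic energy between the separate, relaxed molecules of the two sides at ωB97M-V/def2-TZVP//B3LYP-D3(BJ)/def2-SVP in the gas phase on the methyl-bearing carbon at substituted nitrogen path, -32.0 kcal/mol, is higher than that on the methyl-bearing carbon at terminal nitrogen path, -35.5 kcal/mol.

One last question is how the two barriers look on the energies of the geometry optimisation itself. The barrier in electronic energy above the separated molecules at B3LYP-D3(BJ)/def2-SVP in the gas phase on the methyl-bearing carbon at substituted nitrogen path, 14.4 kcal/mol, and that on the methyl-bearing carbon at terminal nitrogen path, 13.5 kcal/mol, are about the same.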